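Look at what has to happen in `CO[C@@H]1[C@H](C=O)[C@@:9]2(N(C)C(C)=O)[N:8]=[N:2][C@@H:6]1[N:7]=[N:5]2>>CO[C@@H]1[C@H](C=O)[C:9](N(C)C(C)=O)=[N:8][N:2]=[CH:6]1.[N:7]#[N:5]`: the bonds C9-N5 and N7-C6 have to break, and the drawing shows no new atom-to-atom connection at all. What does the reactant look like? C9 and C6 are the two bridgeheads, joined by three bridges of two atoms each: N8 and N2, N5 and N7, and a pair of ring carbons that carry the methoxy and the formyl group. C9 also bears the amide nitrogen. The pair N5 and N7 leaves as dinitrogen. In the ring that stays behind, C9-N8 rises to a double bond, C6-N2 rises to a double bond, and N2-N8 drops to a single bond; in the pair that leaves, N5-N7 rises to a triple bond. The ring left in the product has six members.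

The step drawn here, read from left to right, is a retro-Diels-Alder loss of dinitrogen from the bridged adduct of an azine and an alkene or allene.

So two questions are open. How high is the saddle point between these two ends? And what happens to that height as you change the kind of energy you quote?

The setting, unless another is named: electronic energy, ωB97M-V/def2-TZVP//B3LYP-D3(BJ)/def2-SVP, the gas phase, with a barrier measured from the reactant at its lowest located minimum.

Begin there: the step faces a barrier that comes to 10.0 kcal/mol in electronic energy above the reactant at its lowest located minimum at ωB97M-V/def2-TZVP//B3LYP-D3(BJ)/def2-SVP in the gas phase.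

Now take the vibrations into account, one term at a time. Zero-point energy is the vibrational energy a molecule keeps even in its vibrational ground state. With that term included, the step shows a barrier that comes to 8.4 kcal/mol in electronic energy with zero-point energy above the reactant at its lowest located minimum at ωB97M-V/def2-TZVP//B3LYP-D3(BJ)/def2-SVP in the gas phase. What about enthalpy? Here the step has a barrier that comes to 8.7 kcal/mol in enthalpy above the reactant at its lowest located minimum at ωB97M-V/def2-TZVP//B3LYP-D3(BJ)/def2-SVP in the gas phase. Go on to free energy, and you read a barrier that comes to 8.2 kcal/mol in free energy (harmonic, 1 atm) above the reactant at its lowest located minimum at ωB97M-V/def2-TZVP//B3LYP-D3(BJ)/def2-SVP in the gas phase.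

Two choices remain inside free energy. Change the standard state alone, and the step shows a barrier that comes to 8.2 kcal/mol in free energy (harmonic, 1 M) above the reactant at its lowest located minimum at ωB97M-V/def2-TZVP//B3LYP-D3(BJ)/def2-SVP in the gas phase. Return to the first standard state and treat the low modes after Grimme, and you find a barrier that comes to 8.2 kcal/mol in free energy (low modes after Grimme, 1 atm) above the reactant at its lowest located minimum at ωB97M-V/def2-TZVP//B3LYP-D3(BJ)/def2-SVP in the gas phase. Make both choices at once, and you arrive at a barrier that comes to 8.2 kcal/mol in free energy (low modes after Grimme, 1 M) above the reactant at its lowest located minimum at ωB97M-V/def2-TZVP//B3LYP-D3(BJ)/def2-SVP in the gas phase.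

Now turn to the level that supplied the geometries, and follow the same ladder as shifts. At B3LYP-D3(BJ)/def2-SVP in the gas phase, electronic energy with zero-point energy in place of electronic energy lowers the barrier, counted from the reactant at its lowest located minimum, by 1.6 kcal/mol. At B3LYP-D3(BJ)/def2-SVP in the gas phase, enthalpy in place of electronic energy lowers the barrier, counted from the reactant at its lowest located minimum, by 1.3 kcal/mol. At B3LYP-D3(BJ)/def2-SVP in the gas phase, free energy (harmonic, 1 atm) in place of electronic energy lowers the barrier, counted from the reactant at its lowest located minimum, by 1.8 kcal/mol.

Where does the step lead?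

The step shows a reaction energy of -42.3 kcal/mol in electronic energy between the minima at the two ends of the path at B3LYP-D3(BJ)/def2-SVP in the gas phase.

The step has a reaction energy of -43.2 kcal/mol in electronic energy between the minima at the two ends of the path at ωB97M-V/def2-TZVP//B3LYP-D3(BJ)/def2-SVP in the gas phase.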